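`C/[N:7]=[CH:9]/[O:1][c:4]1ncc(-c2ccc(C#N)cc2)cn1`

Notes on one aryl shift. N7 carries a methyl group and a double bond to C9, and C9 carries one hydrogen and O1. O1 sits on C4, the pyrimidine carbon between the two ring nitrogens, and the ring carbon opposite C4 bears a phenyl ring with a cyano group on it. As drawn: `C/[N:7]=[CH:9]/[O:1][c:4]1ncc(-c2ccc(C#N)cc2)cn1>>C[N:7]([CH:9]=[O:1])[c:4]1ncc(-c2ccc(C#N)cc2)cn1`. As drawn, from left to right, this step is a Chapman rearrangement.

Two bonds are in play as drawn: C4-N7 forms and C4-O1 breaks. C9 stays bonded to both N7 and O1. In the same step O1-C9 rises to a double bond and C9-N7 drops to a single bond.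

The forecaster reasoned that N7 would attack C4 inside the one molecule through a four-membered arrangement of N7, C9, O1 and C4. The forecaster argued that both ring nitrogens would spread the negative charge of an addition-like saddle point, and it thought the cyano group would pull further density out of the ring. It expected the four-membered arrangement to cost energy, but it judged that the ring nitrogens and the cyano group should bring the barrier down. The forecaster expected the amide to lie clearly below the imidate, with a carbon-oxygen double bond stronger than the carbon-nitrogen one and with the nitrogen lone pair shared with the carbonyl and the ring.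

Now, how high is the climb? Unless something else is named, an energy here is an electronic energy at ωB97M-V/def2-TZVP on geometries from B3LYP-D3(BJ)/def2-SVP in the gas phase and a barrier is counted from the reactant at its lowest located minimum. The calculation gives a barrier that comes to 33.6 kcal/mol above the reactant at its lowest located minimum, in electronic energy at ωB97M-V/def2-TZVP//B3LYP-D3(BJ)/def2-SVP in the gas phase. The blind forecast of 31.0 kcal/mol for the barrier in electronic energy above the reactant at its lowest located minimum at ωB97M-V/def2-TZVP//B3LYP-D3(BJ)/def2-SVP in the gas phase lies 2.6 kcal/mol under the calculated value.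

Next, the kind of energy. Zero-point energy is the vibrational energy that a molecule keeps even in its lowest vibrational state. With that term the climb is a barrier that comes to 32.7 kcal/mol above the reactant at its lowest located minimum, in electronic energy with zero-point energy at ωB97M-V/def2-TZVP//B3LYP-D3(BJ)/def2-SVP in the gas phase. Enthalpy yields a barrier that comes to 32.4 kcal/mol above the reactant at its lowest located minimum, in enthalpy at ωB97M-V/def2-TZVP//B3LYP-D3(BJ)/def2-SVP in the gas phase. Free energy brings a barrier that comes to 33.7 kcal/mol above the reactant at its lowest located minimum, in free energy (harmonic, 1 atm) at ωB97M-V/def2-TZVP//B3LYP-D3(BJ)/def2-SVP in the gas phase. The low-mode treatment gives a barrier that comes to 33.2 kcal/mol above the reactant at its lowest located minimum, in free energy (low modes after Grimme, 1 atm) at ωB97M-V/def2-TZVP//B3LYP-D3(BJ)/def2-SVP in the gas phase. A change of standard state gives a barrier that comes to 33.7 kcal/mol above the reactant at its lowest located minimum, in free energy (harmonic, 1 M) at ωB97M-V/def2-TZVP//B3LYP-D3(BJ)/def2-SVP in the gas phase.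

What does the level do on fixed geometries? On the geometries optimised at B3LYP-D3(BJ)/def2-SVP, the saddle point's and those of the minima on both sides, the barrier in electronic energy above the reactant at its lowest located minimum in the gas phase comes to 32.5 kcal/mol at B3LYP-D3(BJ)/def2-SVP, 33.9 kcal/mol at B3LYP/6-31G(d), 30.7 kcal/mol at PBE0-D3(BJ)/def2-TZVP, 33.5 kcal/mol at ωB97X-D/def2-TZVP and 33.6 kcal/mol at ωB97M-V/def2-TZVP.

Solvent comes last. For toluene, at B3LYP-D3(BJ)/def2-SVP, in electronic energy, the SMD (solvation model based on density) continuum model of toluene in place of the gas phase lowers the barrier, counted from the reactant at its lowest located minimum, by 1.4 kcal/mol. For acetonitrile, at B3LYP-D3(BJ)/def2-SVP, in electronic energy, the SMD (solvation model based on density) continuum model of acetonitrile in place of the gas phase lowers the barrier, counted from the reactant at its lowest located minimum, by 2.1 kcal/mol.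

Where does the step lead? The path has a reaction energy that comes to -16.5 kcal/mol between the minima at the two ends of the path, in electronic energy at ωB97M-V/def2-TZVP//B3LYP-D3(BJ)/def2-SVP in the gas phase. The step as a whole has a reaction energy that comes to -24.1 kcal/mol between the reactant and the product, each at its lowest located minimum, in electronic energy at ωB97M-V/def2-TZVP//B3LYP-D3(BJ)/def2-SVP in the gas phase. The blind forecast of -17.0 kcal/mol for the reaction energy in electronic energy between the reactant and the product, each at its lowest located minimum at ωB97M-V/def2-TZVP//B3LYP-D3(BJ)/def2-SVP in the gas phase lies 7.1 kcal/mol over the calculated value.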